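How close can a forecast from the structures alone come to the barrier and the transition state of this reaction?

Let us begin with what the forecaster had in hand. It saw the drawn reaction, the bonds that change, the level and the medium, and it saw no number of the calculation. The step as drawn is `CCCc1c[c:1]([O:4][CH2:5][CH:9]=[CH2:3])[cH:2][cH:8][cH:6]1>>CCCC1=C[C:1](=[O:4])[C@@H:2]([CH2:3][CH:9]=[CH2:5])[CH:8]=[CH:6]1`. The step drawn here, read from left to right, is a Claisen-type [3,3]-sigmatropic rearrangement of an allyl vinyl or allyl aryl ether, sulfide or amine.

Read the structures with me. In the reactant, O4 joins the ring carbon C1 to the allyl chain C5, C9, C3. C2 is the ring carbon next to C1, and the propyl chain stands on the ring carbon para to C2. On the way to the product, C2-C3 forms and O4-C5 breaks. C1-O4 rises to a double bond, C5-C9 rises to a double bond, and C9-C3 drops to a single bond. The path in question runs through a boat: at the saddle point, the six atoms of the ring in which the bonds form and break lie roughly as in the boat form of cyclohexane.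

The forecaster judged the propyl chain a weak donor remote from the bond changes. It thought the unsubstituted allyl group would add no preference of its own. The forecaster reasoned that the barrier would come mainly from the loss of the aromatic ring and from the penalty of the boat. It expected the eclipsing and poorer overlap of the boat to put the barrier above that of a chair path. For the geometry, the forecaster pictured a somewhat dissociative transition state. The breaking O4-C5 should be clearly stretched, and the forming C2-C3 should still be long. The forecaster thought the product less stable than the ether, so it expected a central transition state.

Now to the calculation. For its energies, the level is ωB97M-V/def2-TZVP//B3LYP-D3(BJ)/def2-SVP in the gas phase, the energies are given in free energy (low modes after Grimme, 1 M) and a barrier is counted from the minimum at the reactant end of the path, unless something else is named. Over the climb from the ether, the calculation gives a barrier that comes to 43.4 kcal/mol in free energy (low modes after Grimme, 1 M) above the minimum at the reactant end of the path at ωB97M-V/def2-TZVP//B3LYP-D3(BJ)/def2-SVP in the gas phase. The blind forecast of 38.0 kcal/mol for the barrier in free energy (low modes after Grimme, 1 M) above the minimum at the reactant end of the path at ωB97M-V/def2-TZVP//B3LYP-D3(BJ)/def2-SVP in the gas phase was 5.4 kcal/mol too low. Between the two ends, the path carries a reaction energy of 8.8 kcal/mol in free energy (low modes after Grimme, 1 M) between the minima at the two ends of the path at ωB97M-V/def2-TZVP//B3LYP-D3(BJ)/def2-SVP in the gas phase.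

Take the bond that breaks next. The ether has O4-C5 measuring 1.42 Å at the reactant end of the path, and the saddle point has O4-C5 measuring 2.19 Å at the transition state. The forecast of 1.97 Å for O4-C5 was 0.22 Å too short. The new bond appears with C2-C3 measuring 1.56 Å at the product end of the path, and the optimised saddle point has C2-C3 measuring 2.27 Å at the transition state. The forecast of 2.25 Å for C2-C3 was 0.02 Å too short, which counts as a hit.

What remains is the bonding at the saddle point. For this, the bond orders are of Wiberg's kind, in the IAO basis and the charges are IAO charges, at B3LYP-D3(BJ)/def2-SVP. Around the oxygen end of the ring, the calculation has a C1-O4 bond order of 1.46 at the transition state and a C2-C1 bond order of 1.17. Along the allyl chain it has a C5-C9 bond order of 1.53 and a C9-C3 bond order of 1.43. The two bonds at the heart of the step show a C2-C3 bond order of 0.34 and an O4-C5 bond order of 0.25. O4-C5 has made 73% of its change in bond order, and C2-C3 has made 36% of its change in bond order. The two forming and breaking bonds have made 55% of their change in bond order on average. The blind forecast that the transition state would be central holds: this is a central transition state.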